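`[CH2:6]=[NH+:1][CH2-:8].COC(=O)C[C:2]#[C:3]C`

The ring in which the bonds change in this case has five atoms: C6, N1 and C8 from one partner, C2 and C3 from the other. The step as drawn is `[CH2:6]=[NH+:1][CH2-:8].COC(=O)C[C:2]#[C:3]C>>COC(=O)C[C:2]1=[C:3](C)[CH2:6][NH:1][CH2:8]1`. As drawn, from left to right, this step is a 1,3-dipolar cycloaddition of an azomethine ylide to an alkyne.

The three-atom partner, `[CH2:6]=[NH+:1][CH2-:8]`, has N1 in the middle, bonded to C6 by a double bond and to C8 by a single bond as drawn. N1 carries a hydrogen and the formal positive charge, C8 carries the formal negative charge, and the partner as a whole is neutral. The other partner, `COC(=O)C[C:2]#[C:3]C`, has a triple bond between C2 and C3. A methyl group stands on C3, and C2 bears a methylene group that links it to the ester group. C2 and C3 therefore carry different groups, and the drawing pairs C6 with C3 and C8 with C2.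

C6-C3 and C8-C2 are the two new bonds, and they close the ring. C6-N1 drops to a single bond. In `COC(=O)C[C:2]1=[C:3](C)[CH2:6][NH:1][CH2:8]1`, C2 and C3 are joined by a double bond, N1 carries its hydrogen and stands between C6 and C8, and the formal charges are gone. The drawing shows the two ends of the step and leaves the path between them open.

The setting, unless another is named: electronic energy, B3LYP-D3(BJ)/def2-SVP, the gas phase, with a barrier measured from the complex of the two partners. Charges are IAO charges and bond orders are Wiberg bond orders in the IAO basis.

C6 and C3, and C8 and C2, are the atom pairs to watch along that path. Where does the transition state lie? The transition state is reached at 32% of the stretch of the path in which the bonds change. The distances to read there are C6-C3 and C8-C2. 32% of the way along the stretch of the path in which the bonds change, the electronic energy at B3LYP-D3(BJ)/def2-SVP in the gas phase lies 13.5 kcal/mol above the complex of the two partners; C6-C3 measures 2.52 Å (bond order 0.19), C8-C2 measures 2.53 Å (0.19).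

How high does that point stand? The calculation assigns this step a 13.5 kcal/mol barrier in electronic energy above the complex of the two partners at B3LYP-D3(BJ)/def2-SVP in the gas phase. Beside it stands a 12.6 kcal/mol barrier in electronic energy above the complex of the two partners at ωB97M-V/def2-TZVP//B3LYP-D3(BJ)/def2-SVP in the gas phase.

How far have the bond changes come at this point? Judged by how far the bond changes have come at the transition state, 19% on average (under 40% early, over 60% late), the transition state is early; the per cent of the stretch says where it lies on the way, which is another measure. Which of C6-C3 and C8-C2 has come further there? C6-C3 and C8-C2 are about equally far along at the transition state.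

And across the whole stretch, do C6-C3 and C8-C2 change together or one after the other? Along the path C6-C3 and C8-C2 change together. C6-C3 is half changed at 54% of the stretch of the path in which the bonds change, and C8-C2 is half changed at 56% of that stretch. Along the path the bonds change in one stage.

C6-C3 and C8-C2 stay the bonds to look at. 99% of the way along the stretch of the path in which the bonds change, the electronic energy at B3LYP-D3(BJ)/def2-SVP in the gas phase lies 51.7 kcal/mol below the complex of the two partners; C6-C3 measures 1.60 Å (bond order 0.96), C8-C2 measures 1.63 Å (0.94). From the point at 99% of that stretch the energy has 17.4 kcal/mol yet to fall to the minimum at the product end of the path. The step has a reaction energy that comes to -69.1 kcal/mol in electronic energy between the minima at the two ends of the path at B3LYP-D3(BJ)/def2-SVP in the gas phase.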